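The first thought on seeing these structures goes to the hydrogen on the carbon beside the ring sulfur of the substrate: `c1(=N/c2ccc(cc2)Cl)/nc2[S:9][CH2:3]CCn2s1.c12C(=O)[N:1]([O:5])C(=O)c2cccc1>>c1(ccc(cc1)/N=c1\nc2n(CC[CH:3][S:9]2)s1)Cl.C1(=O)[N:1]([OH:5])C(=O)c2ccccc21`. In kind, the step is a hydrogen atom transfer to the phthalimide N-oxyl radical. The forecaster saw the structures, the bonds that change, the method and the questions, but no number.

The forecaster reasoned that the oxygen-centred phthalimide oxyl would remove H3 from C3. It thought the new H3-O5 bond would be fairly weak for such a bond, because delocalisation onto nitrogen would stabilise the oxyl radical. The forecaster expected this to limit the driving force. The forecaster thought the C3-H3 bond would be weakened by S9, whose lone pair should stabilise the developing carbon radical. The forecaster judged that conjugation of S9 with the ring system should reduce that donation somewhat. The forecaster argued that polar effects should help at the saddle point, because the oxyl radical would be strongly electrophilic. The forecaster assumed an electronic barrier of the kind usual for such abstractions. It expected the lost stretching zero-point energy to take more off that barrier than thermal and entropic terms would add back. For the geometry, the forecaster reasoned that the limited driving force should make the transition state a little late. H3 should then sit somewhat closer to O5 than to C3. The forecaster pictured a nearly symmetric transfer between carbon and oxygen.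

Counting starts at the partners' complex, in gas-phase free energy (298 K, 1 atm, low modes treated after Grimme). The energies and structures were computed with the neural network potential OrbMol v2. The potential was fitted to ωB97M-V/def2-TZVPD. A small network taught on like steps at the potential's target DFT level corrected the electronic energies.

The calculation assigns the step a reaction energy that comes to 15.0 kcal/mol, between the two end minima, with the products still together as one complex. The transition state stands at a barrier of 20.5 kcal/mol, and the blind forecast of 12.0 kcal/mol for the barrier turned out 8.5 kcal/mol too low. The barrier is counted from one arrangement and conformer of the partners, and a lower one is not ruled out.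

Now the geometry, beginning with the two bonds whose computed order changes. Beside the ring sulfur, the structures show C3-S9 measuring 1.81 Å at the path's reactant end, a C3-S9 distance of 1.75 Å at the transition state and a C3-S9 distance of 1.72 Å at the path's end. On the radical partner, the nitrogen-oxygen bond appears as an N1-O5 distance of 1.25 Å at the path's start, an N1-O5 distance of 1.32 Å in the transition structure and an N1-O5 distance of 1.36 Å at the path's end.

The bond that breaks comes next. The reactant side has C3-H3 of length 1.09 Å at the reactant end, and the saddle point has C3-H3 of length 1.37 Å at the transition state. The forecast of 1.31 Å for C3-H3 turned out 0.06 Å too short.

The bond that forms remains. The product side has H3-O5 at 0.98 Å at the path's end, and the saddle point has an H3-O5 separation of 1.18 Å at the saddle. The forecast of 1.21 Å for H3-O5 came out 0.03 Å too long. The thermal terms come from the uncorrected potential.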